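`O=[C:4]1[C@@H:5]2C[C@@H](c3ccncc3)[C@@H:9]([CH:2]=[CH:8]2)[O:3]1`

What becomes of the bonds C5-C4 and C9-O3 in `O=[C:4]1[C@@H:5]2C[C@@H](c3ccncc3)[C@@H:9]([CH:2]=[CH:8]2)[O:3]1>>O=[C:4]=[O:3].c1cc([C@@H]2C[CH:5]=[CH:8][CH:2]=[CH:9]2)ccn1`, and which bonds change their order?

As drawn, from left to right, this step is a retro-Diels-Alder loss of carbon dioxide from the bicyclic adduct of a 2-pyrone and an alkene.

C5-C4 and C9-O3 are the two bonds that break. C5-C8 rises to a double bond, C2-C9 rises to a double bond, C8-C2 drops to a single bond, and O3-C4 rises to a double bond.

The reactant has three two-atom bridges between the bridgehead carbons C5 and C9. One bridge is the ester link: C4 is the carbonyl carbon, bonded to C5, and O3 is the ester oxygen, bonded to C9. The second bridge is C8 and C2, drawn with a double bond between them, with C8 on C5 and C2 on C9. The third bridge is a methylene carbon on C5 and a carbon on C9 that bears one hydrogen and a pyridine ring, joined through the ring carbon opposite the nitrogen. Each of C5, C9, C2 and C8 carries one hydrogen.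

C4 leaves with O3 and the carbonyl oxygen as carbon dioxide. The other product is a cyclohexadiene, a six-membered carbon ring with the pyridine ring on one of its saturated carbons. C5 and C9, bridgeheads in the reactant, are the outer carbons of its diene.

The structures are the gas-phase ones throughout, and a solvent model is laid on them in single-point calculations; as its zero a barrier has the reactant at its lowest located minimum; every barrier here is an electronic energy at B3LYP-D3(BJ)/def2-SVP. From a conductor-like polarizable continuum model of acetonitrile to the SMD (solvation model based on density) continuum model of acetonitrile this step's barrier goes from 29.8 kcal/mol to 30.2 kcal/mol: a change of +0.4 kcal/mol. With 400 steps of this class counted, the shifts centre on a median of +0.3 kcal/mol, with eight of ten inside +0.1 kcal/mol to +0.4 kcal/mol; this step, itself counted, lies at the upper edge of that span. With a further step of the class in view, add 0.3 kcal/mol to its barrier in the conductor-like model of acetonitrile to estimate the one in the SMD model of acetonitrile, in most cases within 0.2 kcal/mol, the span's greatest distance from the median; no error of a continuum model is in that margin, only the spread of the shift; at 0.2 kcal/mol the margin is over half of the median's 0.3 kcal/mol: the rule says which way the barrier shifts rather than how far. Worked through for this step, 29.8 kcal/mol plus 0.3 kcal/mol equals 30.1 kcal/mol; computed in the SMD model of acetonitrile, the barrier is 30.2 kcal/mol, a distance of 0.1 kcal/mol, inside the margin; with nothing added the gap would be 0.4 kcal/mol.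

How often such an estimate holds was counted on some computed cases of the class; for further cases it may hold less often.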